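Here is today's step, so look at it with me: `C/[N:6]=[C:7](\c1ccncc1)[N-:2][N+:5]#[C:9]c1ccccc1>>C[n:6]1[c:7](-c2ccncc2)[n:2][n:5][c:9]1-c1ccccc1`. Start with what sits on the reacting atoms. C9 carries a phenyl ring and is drawn with a triple bond to N5, which bears the formal positive charge. N6 carries a methyl group and is drawn with a double bond to C7. C7 also holds a pyridine ring, and N2, with the formal negative charge, links C7 to N5.

The step drawn here, read from left to right, is a ring closure of an N-imidoyl nitrile imine to a 4H-1,2,4-triazole.

What has to change? One new bond is drawn: C9-N6 forms, and none is drawn as breaking. The ring of the product has five atoms, three of them nitrogen. On the way there, C9-N5 must give up bond order, as must C7-N6, while N2-C7 must take on bond order. So you have questions to carry forward. How close do the two ends come at the saddle point? How far has the new bond got there? What has happened meanwhile along the chain?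

Before we read the transition state, one note on terms: bond orders are Wiberg bond orders in the IAO basis and charges are IAO charges, at B3LYP-D3(BJ)/def2-SVP. The optimised structure has C9-N6 measuring 2.50 Å at the transition state, to be set against C9-N6 measuring 1.38 Å at the product end of the path. What of the bond itself? The saddle point shows a C9-N6 bond order of 0.17 at the transition state, and C9-N6 has covered 11% of the way to its product bond order.

And along the chain? Here you find a C9-N5 bond order of 2.21, a C7-N6 bond order of 1.70 and an N2-C7 bond order of 1.14.

What charges do the two atoms being joined carry? For the carbon, the calculation sets a charge of 0.09 e on C9 at the reactant end of the path beside a charge of 0.15 e on C9 at the transition state. For the nitrogen, it sets a charge of -0.35 e on N6 at the reactant end of the path beside a charge of -0.34 e on N6 at the transition state.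

So where on the path does this point lie? The transition state is early.

Now the energies, and a word on how they are counted: unless something else is named, an energy here is an electronic energy at ωB97M-V/def2-TZVP on geometries from B3LYP-D3(BJ)/def2-SVP in the gas phase and a barrier is counted from the minimum at the reactant end of the path. How high is the climb? The calculation puts it at a 4.0 kcal/mol barrier in electronic energy above the minimum at the reactant end of the path at ωB97M-V/def2-TZVP//B3LYP-D3(BJ)/def2-SVP in the gas phase.

And where does the step end? The path finishes with a reaction energy of -63.5 kcal/mol in electronic energy between the minima at the two ends of the path at ωB97M-V/def2-TZVP//B3LYP-D3(BJ)/def2-SVP in the gas phase.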